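The labelled step `C[Si](C)(C)[C:7](/[CH:2]=[N:5]/C)=[C:9](\C)[CH3:8]>>C[Si](C)(C)/[C:7](=[CH:2]/[NH:5]C)[C:9](C)=[CH2:8]` puts a methyl group on N5 and a trimethylsilyl group on C7. C7 is joined to C2, the imine carbon, and is double-bonded to C9, which bears two methyl groups; one of these is C8, carrying H8. The chain C8, C9, C7, C2, N5 thus runs over five atoms, with a methyl carbon at one end and nitrogen at the other, and neither side of the step draws a ring. On the product side, N5 carries its methyl group and the former H8, and C8 is a methylene end on C9. Reading the two sides against each other, H8-C8 breaks and H8-N5 forms. C8-C9 rises to a double bond and C7-C2 rises to a double bond, whereas C9-C7 drops to a single bond and C2-N5 drops to a single bond. The step drawn here, read from left to right, is a [1,5] sigmatropic shift of hydrogen from a methyl group, cis to the imine carbon and facing the lone pair of nitrogen, to the nitrogen of a 1-azadiene, giving a dienamine.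

The structures of the saddle point and of the minima on both sides were optimised at B3LYP-D3(BJ)/def2-SVP in gas phase; every other level named below is a single point on those structures. Three questions stay open. How high is the barrier at each level? What reaction energy stands beside it? How far does each single point set the barrier from the value at the geometry's own level?

Unless something else is named, an energy here is an electronic energy at B3LYP-D3(BJ)/def2-SVP in the gas phase, and a barrier is counted from the reactant at its lowest located minimum. The reference value from the calculation is a 22.2 kcal/mol barrier in electronic energy above the reactant at its lowest located minimum at B3LYP-D3(BJ)/def2-SVP in the gas phase. The first of the single points comes to a 26.2 kcal/mol barrier in electronic energy above the reactant at its lowest located minimum at B3LYP/6-31G(d)//B3LYP-D3(BJ)/def2-SVP in the gas phase. On the same basis set, the next one yields a 26.0 kcal/mol barrier in electronic energy above the reactant at its lowest located minimum at B3LYP-D3(BJ)/6-31G(d)//B3LYP-D3(BJ)/def2-SVP in the gas phase. Another functional and another basis set bring a 26.0 kcal/mol barrier in electronic energy above the reactant at its lowest located minimum at M06-2X/6-311+G(d,p)//B3LYP-D3(BJ)/def2-SVP in the gas phase. That basis set with a further functional yields a 25.7 kcal/mol barrier in electronic energy above the reactant at its lowest located minimum at ωB97X-D/6-311+G(d,p)//B3LYP-D3(BJ)/def2-SVP in the gas phase. The remaining single point stands at a 22.0 kcal/mol barrier in electronic energy above the reactant at its lowest located minimum at PBE0-D3(BJ)/def2-TZVP//B3LYP-D3(BJ)/def2-SVP in the gas phase.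

Now the reaction energies, in the same order of levels. The reference structures carry a reaction energy in electronic energy between the separate, relaxed molecules of the two sides at B3LYP-D3(BJ)/def2-SVP in the gas phase that comes to -1.8 kcal/mol. The first single point has a reaction energy in electronic energy between the separate, relaxed molecules of the two sides at B3LYP/6-31G(d)//B3LYP-D3(BJ)/def2-SVP in the gas phase that comes to 2.3 kcal/mol. The next one has a reaction energy in electronic energy between the separate, relaxed molecules of the two sides at B3LYP-D3(BJ)/6-31G(d)//B3LYP-D3(BJ)/def2-SVP in the gas phase that comes to 2.0 kcal/mol. Then comes a reaction energy in electronic energy between the separate, relaxed molecules of the two sides at M06-2X/6-311+G(d,p)//B3LYP-D3(BJ)/def2-SVP in the gas phase that comes to -2.0 kcal/mol. The computed series continues with a reaction energy in electronic energy between the separate, relaxed molecules of the two sides at ωB97X-D/6-311+G(d,p)//B3LYP-D3(BJ)/def2-SVP in the gas phase that comes to -1.7 kcal/mol. It closes with a reaction energy in electronic energy between the separate, relaxed molecules of the two sides at PBE0-D3(BJ)/def2-TZVP//B3LYP-D3(BJ)/def2-SVP in the gas phase that comes to -1.9 kcal/mol.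

The shifts of the barrier take the levels in that order once more. For the first single point, set against B3LYP-D3(BJ)/def2-SVP, B3LYP/6-31G(d)//B3LYP-D3(BJ)/def2-SVP raises the barrier, counted from the reactant at its lowest located minimum, by 4.0 kcal/mol, both in electronic energy in the gas phase. For the next, set against B3LYP-D3(BJ)/def2-SVP, B3LYP-D3(BJ)/6-31G(d)//B3LYP-D3(BJ)/def2-SVP raises the barrier, counted from the reactant at its lowest located minimum, by 3.8 kcal/mol, both in electronic energy in the gas phase. Then, set against B3LYP-D3(BJ)/def2-SVP, M06-2X/6-311+G(d,p)//B3LYP-D3(BJ)/def2-SVP raises the barrier, counted from the reactant at its lowest located minimum, by 3.8 kcal/mol, both in electronic energy in the gas phase. For the fourth single point, set against B3LYP-D3(BJ)/def2-SVP, ωB97X-D/6-311+G(d,p)//B3LYP-D3(BJ)/def2-SVP raises the barrier, counted from the reactant at its lowest located minimum, by 3.5 kcal/mol, both in electronic energy in the gas phase. Finally, set against B3LYP-D3(BJ)/def2-SVP, PBE0-D3(BJ)/def2-TZVP//B3LYP-D3(BJ)/def2-SVP moves the barrier, counted from the reactant at its lowest located minimum, by 0.2 kcal/mol, which counts as about the same, both in electronic energy in the gas phase.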